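Both reactions start from the same molecule, `COC(=O)C[C:8]#[N+:4][S-:9]`, in which C8 carries the methylene of the ester side chain and is joined through N4 to the terminal sulfur S9. The alkene partner is what varies. One member brings `[CH2:7]=[CH:2]C(=O)NC`, with the methylcarbamoyl group on C2; the other brings `[CH2:7]=[CH:2]SC`, with the methylthio group on C2. C7 is an unsubstituted methylene end in both. The reaction joins C8 to C2 and S9 to C7, so the varied group sits directly on an atom that gains a bond. C8-C2 forms at that atom, and S9-C7 forms at the other end of the alkene.

The forecaster reasoned that S9 would be the nucleophilic end of the dipole. The forecaster reasoned that the methylcarbamoyl group would draw electron density out of the alkene and make C7 electrophilic. It reasoned that the methylthio group would make C7 nucleophilic and leave S9 mismatched. The forecaster expected the methylcarbamoyl member to have the lower barrier, and it guessed a figure for the gap between the two.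

Unless something else is named, an energy here is an electronic energy at ωB97M-V/def2-TZVP on geometries from B3LYP-D3(BJ)/def2-SVP in the gas phase, and a barrier is counted from the separated molecules. The blind forecast that the methylcarbamoyl member would have the lower barrier holds: the barrier in electronic energy above the separated molecules at ωB97M-V/def2-TZVP//B3LYP-D3(BJ)/def2-SVP in the gas phase for the methylcarbamoyl member, -0.1 kcal/mol, is lower than that for the methylthio member, 9.2 kcal/mol. On the size of the gap, the blind forecast of 3.0 kcal/mol for the gap by which the methylcarbamoyl member would lie below the other, both barriers taken in electronic energy above the separated molecules at ωB97M-V/def2-TZVP//B3LYP-D3(BJ)/def2-SVP in the gas phase, came out 6.3 kcal/mol too small. From one member to the other, the barrier in electronic energy above the separated molecules at ωB97M-V/def2-TZVP//B3LYP-D3(BJ)/def2-SVP in the gas phase of the methylcarbamoyl member lies 9.3 kcal/mol below that of the methylthio member.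

The next place to look is the transition state of each member, beginning at C2, the atom that carries the varied group. By bond order is meant the Wiberg bond order in the IAO basis, at B3LYP-D3(BJ)/def2-SVP. For the methylcarbamoyl member the optimised structure has lengths of 2.27 Å for C8-C2 and 2.66 Å for S9-C7 at the transition state of the methylcarbamoyl member. In the methylthio member the corresponding structure has lengths of 2.26 Å for C8-C2 and 2.70 Å for S9-C7 at the transition state of the methylthio member. The two members are about the same in the C8-C2 distance, the share of its change in bond order that C8-C2 has made and the share of its change in bond order that S9-C7 has made, all at the transition state. At the unsubstituted end of the alkene, S9-C7 at the transition state of the methylthio member, 2.70 Å, is longer than that bond at the transition state of the methylcarbamoyl member, 2.66 Å. As for how evenly the bonds change, S9-C7 and C8-C2 are about equally far along at the transition state of the methylcarbamoyl member, and at the transition state of the methylthio member, S9-C7 and C8-C2 are about equally far along. Along the path, the transition state is early in both members.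

At the end of the step stand `CNC(=O)[C@@H]1CSN=C1CC(=O)OC` and `COC(=O)CC1=NSC[C@@H]1SC`, and the reaction energy in electronic energy between the separate, relaxed molecules of the two sides at ωB97M-V/def2-TZVP//B3LYP-D3(BJ)/def2-SVP in the gas phase for the methylcarbamoyl member, -57.4 kcal/mol, is lower than that for the methylthio member, -54.7 kcal/mol. Back at the barrier, the barrier in electronic energy above the separated molecules at B3LYP-D3(BJ)/def2-SVP in the gas phase for the methylthio member, 3.4 kcal/mol, is higher than that for the methylcarbamoyl member, -5.3 kcal/mol.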